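Which bonds are new and which are gone in the step `C/[N:3]=[N+:1](\C)[N-:7]C.C[Se][CH:4]=[CH2:5]>>C[Se][C@H:4]1[N:7](C)[N:1](C)[N:3](C)[CH2:5]1`? Each of the three nitrogens N3, N1 and N7 carries one methyl group, and on the alkene a methylseleno group sits on C4, next to the unsubstituted methylene end C5. As drawn, from left to right, this step is a 1,3-dipolar cycloaddition of an azimine to an alkene. The azimine is an open chain of three nitrogens with N1 in the middle: N1 bears the formal positive charge, N7 the formal negative charge, and N3 is joined to N1 by a double bond. The alkene has its double bond between C4 and C5, and C4 also carries one hydrogen. On the right stands a single neutral molecule, a saturated ring in which the three nitrogens form an unbroken chain and the two carbons are neighbours. Two bonds form, N3-C5 and N7-C4, and these close the ring of five atoms. N3-N1 and C5-C4 each drop to a single bond, and no bond is lost outright. The formal charges on N1 and N7 are gone in the product, where C4 is drawn with a defined configuration. The comparison is of electronic energies in the gas phase; reaction energies are differences between the separate, relaxed molecules of the two sides; the geometries come from B3LYP-D3(BJ)/def2-SVP and stay the same at both levels. This step's reaction energy is -23.1 kcal/mol at B3LYP/def2-SVP and -32.1 kcal/mol at B3LYP-D3(BJ)/def2-SVP, a shift of -9.0 kcal/mol. For this class (232 counted steps), the same change of level shifts the reaction energy by -9.4 kcal/mol in the median, by -10.9 kcal/mol to -7.8 kcal/mol in eight of ten; among those counted, this step lies inside that span. For a further step of this class, the reaction energy at B3LYP-D3(BJ)/def2-SVP is estimated as the one at B3LYP/def2-SVP less 9.4 kcal/mol, allowing 1.6 kcal/mol, that span's farthest reach from its median; the margin is on the shift between the two levels alone, not on how accurate either level is. This step by the rule: -23.1 kcal/mol less 9.4 kcal/mol comes to -32.5 kcal/mol; the calculation at B3LYP-D3(BJ)/def2-SVP has -32.1 kcal/mol; the difference, 0.4 kcal/mol, is inside the margin.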